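In `C[C:5](=[O:2])[CH:7]=[C:9]=[O:4].CCOC(=O)[C:6]#[CH:8]>>CCOC(=O)[c:6]1[c:9](=[O:4])[cH:7][c:5](C)[o:2][cH:8]1`, two bonds have to be made, O2-C8 and C9-C6, and no pair of bonded atoms comes apart. The step drawn here, read from left to right, is a [4+2] cycloaddition of an alpha-oxoketene with an alkyne to a 4H-pyran-4-one. The oxoketene `C[C:5](=[O:2])[CH:7]=[C:9]=[O:4]` carries a methyl group and the carbonyl oxygen O2 on C5. C5 is joined by a single bond to C7, which bears one hydrogen, and C7 is joined by a double bond to the ketene carbon C9, which holds O4 by a double bond. The chain O2, C5, C7, C9 thus has an oxygen at one end and the ketene carbon at the other, and these two end atoms are the ones that take up the new bonds. The alkyne `CCOC(=O)[C:6]#[CH:8]` is an ethyl ester with a terminal triple bond: C6 bears the ester group, C8 bears one hydrogen, and the triple bond joins the two carbons. O2 bonds to the hydrogen-bearing carbon C8, and C9 bonds to the ester-bearing carbon C6. Within the chain, C5-C7 rises to a double bond, O2-C5 drops to a single bond and C7-C9 drops to a single bond. The triple bond C6-C8 becomes a double bond. The product `CCOC(=O)[c:6]1[c:9](=[O:4])[cH:7][c:5](C)[o:2][cH:8]1` is a six-membered ring closed by the two new bonds, with O2 as its ring oxygen. In it C5 keeps the methyl group, C9 is a ring carbonyl carbon still bearing O4, C6 keeps the ester group, and C7 and C8 each keep their hydrogen. Electronic energies in the gas phase, barriers from the separated molecules; both levels on geometries from B3LYP-D3(BJ)/def2-SVP. This step's barrier is 19.1 kcal/mol at B3LYP/def2-SVP and 12.6 kcal/mol at B3LYP-D3(BJ)/def2-SVP: it moves by -6.5 kcal/mol. The 127 steps of its class computed alike show -6.0 kcal/mol in the median for that change, eight of ten between -6.9 kcal/mol and -5.2 kcal/mol: this step lies inside that span. The barrier at B3LYP/def2-SVP with the class's median added came within 0.9 kcal/mol of the barrier at B3LYP-D3(BJ)/def2-SVP in eight of ten or more of these steps: allow for as much on a next step of the class. This step's own sum, 13.1 kcal/mol, misses its barrier at B3LYP-D3(BJ)/def2-SVP by 0.5 kcal/mol: within the allowance; taken as it is, the barrier at B3LYP/def2-SVP misses that at B3LYP-D3(BJ)/def2-SVP by 6.5 kcal/mol; this step is one of the 127 steps counted. This step's barrier is better taken from ωB97M-V/def2-TZVP, which on the same geometries gives 20.2 kcal/mol.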